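Two bonds to make in `CC(=O)[C:7]#[N+:5][O-:3].COC[C:8]#[CH:2]>>COC[c:8]1[o:3][n:5][c:7](C(C)=O)[cH:2]1`: C7-C2 and O3-C8. The step drawn here, read from left to right, is a 1,3-dipolar cycloaddition of a nitrile oxide to an alkyne. One molecule, `CC(=O)[C:7]#[N+:5][O-:3]`, is a nitrile oxide: C7 carries the acetyl group and is triple-bonded to N5, which has a formal positive charge, while O3 on N5 has a formal negative charge. The other, `[CH:2]#[C:8]COC`, is methyl propargyl ether, a terminal alkyne: C2 bears a hydrogen and C8 bears the methoxymethyl group. Neither triple bond breaks outright: C7-N5 and C2-C8 each end up as a bond of the product's ring, drawn there as a ring bond of the isoxazole. The product, `COC[c:8]1[cH:2][c:7](C(C)=O)[n:5][o:3]1`, is a five-membered ring of O3, N5, C7, C2 and C8; the acetyl group on C7 stands next to N5, the methoxymethyl group on C8 stands next to O3, and C2 with its hydrogen lies between those two carbons. Both formal charges are gone. Barriers are told in electronic energy, at B3LYP-D3(BJ)/def2-SVP; no structure was relaxed in a solvent model: each such model acts on the gas-phase geometries as they are; a barrier is counted from the separated molecules. This step's barrier stands at 4.1 kcal/mol in the gas phase and at 5.5 kcal/mol in a conductor-like polarizable continuum model of toluene; the shift with the change of medium is +1.4 kcal/mol. Looking at all 285 counted steps of this class, eight of ten shifts lie from +0.6 kcal/mol to +1.6 kcal/mol, around a median of +1.1 kcal/mol; this step is one of the counted; it lies within that span. For a further step that belongs to this class, add 1.1 kcal/mol to the value in the gas phase, and the result estimates that step's barrier in the conductor-like model of toluene, plus or minus 0.5 kcal/mol, the farthest that the span runs from its median; the margin takes up the spread of the shift: how near a continuum model comes to a real solvent is another matter. Taking this step as the case, 4.1 kcal/mol plus 1.1 kcal/mol is 5.2 kcal/mol; in the conductor-like model of toluene the calculation finds 5.5 kcal/mol; the two lie 0.3 kcal/mol apart, inside the margin; the barrier in the gas phase, left as it is, lies 1.4 kcal/mol from the value computed in the conductor-like model of toluene.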